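`c1([nH]c(=O)c2c(cccc2)n1)C[N:9](CC)Cc1cn2cccc(C)c2n1.C[CH2:4][Br:6]`

Two bonds are my business in this step, N9-C4 and C4-Br6: `c1([nH]c(=O)c2c(cccc2)n1)C[N:9](CC)Cc1cn2cccc(C)c2n1.C[CH2:4][Br:6]>>n12cccc(c2nc(C[N+:9](CC)(Cc2[nH]c(c3ccccc3n2)=O)[CH2:4]C)c1)C.[Br-:6]`. I have to make N9-C4. I have to break C4-Br6. What happens here is a substitution of halide by a tertiary amine.

I look at the reacting atoms. N9 carries three carbon groups: an ethyl group and two methylene groups. Each methylene group joins N9 to a fused ring system. One of those ring systems bears a methyl group, and the other holds a ring carbonyl group. C4 is the methylene carbon of the bromoethane. It carries a methyl group, two hydrogens and Br6. In the product, N9 bears two ethyl groups, the two methylene groups and a formal positive charge. Br6 stands alone as bromide, with a formal negative charge.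

That leaves me some questions. How close are N9 and C4 at the saddle point? How much of each bond is there? Which partner gives up charge? How high is the barrier?

I need reference lengths for both bonds. They are a C4-Br6 distance of 1.96 Å at the reactant end and an N9-C4 distance of 1.52 Å in the path's last minimum. Now the saddle point itself. The optimised structure shows 2.02 Å for N9-C4 and 2.60 Å for C4-Br6 in the transition structure.

Next I want bond orders and charge. GFN2-xTB supplied charges and Wiberg bond orders. For the two bonds in that structure I note a bond order of 0.36 for N9-C4 in the transition structure and a bond order of 0.49 for C4-Br6.

Which partner gives, and which takes? In the calculation, the substrate has given up charge at the transition state, and the bromoethane has taken up charge at the saddle point.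

One question remains, and it needs an energy. I fix the convention now: gas-phase electronic energy is meant, measured from the complex of the two partners, except where stated. Energies and geometries stem from OrbMol v2, a neural network potential. How high is the climb? The step has a 35.5 kcal/mol barrier. The barrier comes from a single initial conformer. The potential was fitted to ωB97M-V/def2-TZVPD.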